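Which barrier does this step have, and how long are the two changing bonds at the saddle point: `C1CCC(CC1)[C@H]1C(c2c(c(c(OC[C:4](=O)[O-:9])cc2C1)Cl)Cl)=O.[CH3:1][Br:5]>>C1(c2c(cc(c(c2Cl)Cl)OC[C:4](=O)[O:9][CH3:1])C[C@H]1C1CCCCC1)=O.[Br-:5]`?

The forecaster reasoned that the bare methyl carbon C1 would carry no penalty for the approach of O9. It reasoned that the large framework would lie too remote to do more than mildly tune the carboxylate. The forecaster thought that a delocalized carboxylate would be a moderately weak nucleophile but a considerably stronger base than bromide, and it expected a strong new carbon-oxygen bond. The forecaster concluded that the step should be clearly exothermic. It reasoned that this should put the central barrier below that of a thermoneutral halide exchange. The forecaster argued that a barrier should remain because charge would have to be pulled out of the delocalized group. It expected the free energy correction to add to the electronic barrier because the tight transition state would lose soft modes. The forecaster inferred an early transition state from that exothermicity. It expected C1-Br5 to be stretched only moderately and O9-C1 to stay long.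

Now let us look at what the drawing itself fixes. The substrate has a benzene ring fused to a five-membered ketone ring, and that ring bears a cyclohexyl group. Two chlorine atoms sit next to each other on the benzene ring, and an ether oxygen joins it to the acetate arm. The carboxylate carbon of that arm is C4, and O9 carries the negative charge as drawn. In the product O9 is bonded to the methyl carbon C1, and bromine has left as bromide. O9-C1 forms and C1-Br5 breaks.

The step is an SN2 attack on an alkyl halide by a carboxylate.

Geometries and energies were computed with a neural network potential named OrbMol v2.

Barriers count from the two partners' complex, in gas-phase free energy (low modes treated after Grimme, 1 atm and 298 K), save where noted.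

Take your first question, the height of the climb. For this step the calculation shows a 15.2 kcal/mol barrier; the blind forecast of 13.0 kcal/mol for the barrier lay 2.2 kcal/mol too low. The barrier rests on one initial conformer.

Your second question concerns the bonds at the saddle point. GFN2-xTB provided charges and Wiberg bond orders. The optimised structure there has a bond order of 0.59 for C1-Br5 at the saddle point beside a bond order of 0.30 for O9-C1. Inside the carboxylate group, the same structure shows a bond order of 1.40 for C4-O9.

Now the lengths. The reactant has C1-Br5 at 1.97 Å at the reactant end of the path, and the saddle point has a C1-Br5 length of 2.39 Å at the transition state. The forecast of 2.30 Å for C1-Br5 came out 0.09 Å too short. For the other bond, the product has O9-C1 at 1.44 Å at the path's end, and the saddle point has O9-C1 of length 2.02 Å at the saddle. The forecast of 2.07 Å for O9-C1 was 0.05 Å too long. The potential imitates ωB97M-V in def2-TZVPD.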